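`CC[B:5](CC)[CH2:1]/[CH:3]=[CH:2]/Cl>>CC[B:5](CC)[C@H:2](Cl)[CH:3]=[CH2:1]`

`CC[B:5](CC)[CH2:1]/[CH:3]=[CH:2]/c1ccco1>>CC[B:5](CC)[C@H:2](c1ccco1)[CH:3]=[CH2:1]`

Taken from left to right as drawn, the one reaction is a 1,3-borotropic shift of an allylboron compound and so is the other.

Both the chloro member and the 2-furyl member contain one boron atom, B5, bearing two ethyl groups, and one chain of three carbon atoms in the order C1, C3, C2. On the left-hand side of each reaction, B5 is attached to C1, the methylene end of the chain, and C2 is the alkene carbon at the opposite end. On the right-hand side, C1 is a terminal alkene methylene, and C2 is a saturated carbon holding B5, C3, one hydrogen and the varied group. The B5-C2 bond forms and the B5-C1 bond breaks. C1-C3 rises to a double bond and C3-C2 drops to a single bond. The one group that is changed is the substituent on C2: the chloro member has a chlorine atom there, the 2-furyl member a 2-furyl group. The 2-furyl group is a five-membered ring with one oxygen atom, attached through the ring carbon next to that oxygen. On both sides of each reaction this group sits directly on C2, an atom whose bonds change. On the left-hand side, C1 and C3 separate it from B5; on the right-hand side, it shares C2 with B5.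

Two reaction energies within 1.0 kcal/mol of each other are too close to call; otherwise the more negative one is named as the lower; either member's reaction energy is a difference between the reactant and the product, each at its lowest located minimum: right-hand side less left-hand side; the four numbers rest on the structures optimised in the gas phase; the level B3LYP-D3(BJ)/def2-SVP and electronic energy are common to the four reaction energies.

In the gas phase the reaction energy of the chloro member is -1.8 kcal/mol and that of the 2-furyl member 6.6 kcal/mol: the chloro member is lower in reaction energy by 8.4 kcal/mol.

In a conductor-like polarizable continuum model of toluene the chloro member shows a reaction energy of -1.6 kcal/mol, the 2-furyl member one of 6.8 kcal/mol: the chloro member is lower in reaction energy by 8.4 kcal/mol.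

The 2-furyl member's reaction energy less the chloro member's equals the energy of an exchange on paper, in which the 2-furyl member's reaction runs forwards and the chloro member's backwards.

Between the gas phase and the conductor-like model of toluene the shifts in reaction energy are +0.2 kcal/mol for the chloro member, +0.2 kcal/mol for the 2-furyl member: the difference stays at +8.4 kcal/mol, the same to the tenth.

For 88 pairs from 89 reactions of the class, the median sizes are 0.2 kcal/mol for the shift of a reaction energy and 0.2 kcal/mol for the change of a difference; in eight pairs out of ten the change stays at 0.4 kcal/mol or less; 69 pairs can be ranked in the gas phase, and in the conductor-like model of toluene the ranking is unchanged in 69, reversed in none and lost, as too close, in none; this pair was itself counted.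

In the case of one more pair from this class, no correction is applied: the difference in the gas phase is taken over in the conductor-like model of toluene, and eight times out of ten that misses by 0.4 kcal/mol or less; the ranking is kept in 69 of 69 ranked pairs; for a single reaction energy the median shift, 0.2 kcal/mol, is not above the 0.2 kcal/mol by which a difference changes; what is measured is the change of medium, not the error of the continuum model.

The rule holds exactly here: the difference is the same to the tenth at both settings; in the gas phase as in the conductor-like model of toluene, the lower reaction energy belongs to the chloro member.

How often such an estimate holds was counted on some computed cases of the class; for further cases it may hold less often.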